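On seeing the structures, the forecaster thought of a chain that would have to fold back onto itself. The starting molecule is `N/[N:2]=[N:9]\C[C:5](=O)[OH:7]`, the product `N[N:2]([N:9]1C[C:5]1=O)[OH:7]`. As drawn, C5-N9 forms and closes a ring of three atoms that holds the carbonyl carbon. C5-O7 breaks, O7-N2 forms, and the hydroxyl group ends on N2. N2-N9 drops to a single bond. The reacting atoms C5, O7, N2 and N9 make up a ring of four atoms at the transition state.

What would such a change cost? The forecaster reasoned that the small ring with its carbonyl group would be expensive to make. It reasoned that the conjugation of the three nitrogen atoms would be destroyed, and that a weak nitrogen-oxygen bond would replace a strong carbon-oxygen bond. The forecaster thought that donation from the amino group on N2 could not make up for these losses. The barrier was therefore expected to be very high, that of a thermally inaccessible process. Where would the transition state lie? The forecaster argued that so costly a step should have a late transition state. It expected the new carbon-nitrogen bond to be fairly well formed there, though still longer than a ring bond. The breaking carbon-oxygen bond was expected to be considerably stretched from its single-bond length.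

What has to be known to test this? The geometry at the saddle point comes before anything else. The calculation gives 1.49 Å for C5-N9 and 1.93 Å for O7-N2 and 2.00 Å for C5-O7 at the transition state. What are these lengths to be held against? For the bond that breaks, the calculation gives C5-O7 at 1.36 Å at the reactant end of the path. For the two that form, it gives C5-N9 at 1.35 Å at the product end of the path and O7-N2 at 1.46 Å.

Lengths alone leave open how far each bond has changed. A convention is needed here: bond orders are Wiberg bond orders in the IAO basis and charges are IAO charges, at B3LYP-D3(BJ)/def2-SVP. By that count, C5-N9 has covered 71% of the way to its product bond order at the transition state, and C5-O7 has covered 71% of the way to its product bond order. For the third bond, O7-N2 has covered 48% of the way to its product bond order. Over all of them, the three forming and breaking bonds have made 63% of their change in bond order on average. And the old double bond? The calculation finds N2-N9 with a bond order of 1.19. As for the course of the path, along the path the bonds change in one stage, and along the path O7-N2 lags behind C5-N9.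

Which motion carries the molecule over the top? The saddle point has a single imaginary frequency of 420i cm-1. Within that mode, of the stretching of the three forming and breaking bonds in the imaginary mode, C5-O7 makes up 57%, and of the stretching of the three forming and breaking bonds in the imaginary mode, C5-N9 makes up 6%.

Where does the charge go while the hydroxyl group is in transit? The calculation gives O7 with a charge of -0.48 e at the reactant end of the path and O7 with a charge of -0.64 e at the transition state.

Now the energies, and with them their convention: energies are given in electronic energy at ωB97M-V/def2-TZVP//B3LYP-D3(BJ)/def2-SVP in the gas phase, unless something else is named, and a barrier is counted from the minimum at the reactant end of the path. The calculation gives a barrier of 97.0 kcal/mol in electronic energy above the minimum at the reactant end of the path at ωB97M-V/def2-TZVP//B3LYP-D3(BJ)/def2-SVP in the gas phase. For the whole step it gives a reaction energy of 72.5 kcal/mol in electronic energy between the minima at the two ends of the path at ωB97M-V/def2-TZVP//B3LYP-D3(BJ)/def2-SVP in the gas phase.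

That leaves the guesses, one at a time. On the height: the blind forecast of 65.0 kcal/mol for the barrier in electronic energy above the minimum at the reactant end of the path at ωB97M-V/def2-TZVP//B3LYP-D3(BJ)/def2-SVP in the gas phase came out 32.0 kcal/mol too low. On the place of the saddle point along the path: the blind forecast that the transition state would be late holds: the transition state is late. On the bond that closes the ring: the blind forecast of 1.75 Å for C5-N9 at the transition state came out 0.26 Å too long. On the bond that lets the hydroxyl group go: the forecast of 1.95 Å for C5-O7 came out 0.05 Å too short, which counts as a hit.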